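Bonds to sort out in `C[S@@:1](=O)[O:5][CH2:6][C:2](c1ccccc1Cl)=[CH2:4]>>C[S@:1](=O)([CH2:4][C:2](c1ccccc1Cl)=[CH2:6])=[O:5]`: C4-S1 has to form and C6-O5 has to break. As drawn, from left to right, this step is a [2,3] rearrangement of an allyl sulfinate to an allyl sulfone. Left side, the sulfinate: S1 carries a methyl group, one doubly bonded oxygen and O5, which is singly bonded and links S1 to C6. C6 is a methylene carbon attached to C2. C2 carries a phenyl ring with a chlorine on the ring carbon next to the point of attachment, and it is double-bonded to C4, a terminal methylene. Right side, the sulfone: S1 carries the methyl group, two doubly bonded oxygens, one of them O5, and the methylene carbon C4. O5-S1 rises to a double bond. C2-C6 rises to a double bond, and C6 is the terminal methylene on this side. C4-C2 drops to a single bond. The atoms S1, O5, C6, C2 and C4 make up the ring of five atoms at the transition state. A reaction energy is the difference between the reactant and the product, each at its lowest located minimum; the geometries come from B3LYP-D3(BJ)/def2-SVP and stay the same at both levels; all energies are electronic energies in the gas phase. For this step the calculation gives a reaction energy of 2.3 kcal/mol at B3LYP-D3(BJ)/def2-SVP and of -11.9 kcal/mol at B3LYP-D3(BJ)/def2-TZVP: a shift of -14.2 kcal/mol; the two levels give the reaction energy opposite signs. Over 97 counted steps of this class, the shift has a median of -14.5 kcal/mol, eight of ten from -15.4 kcal/mol to -13.2 kcal/mol; this step, one of those counted, lies inside that span. With a further step of this class in hand, the estimate of the reaction energy at B3LYP-D3(BJ)/def2-TZVP is the value at B3LYP-D3(BJ)/def2-SVP less 14.5 kcal/mol, allowing 1.3 kcal/mol, that span's farthest reach from its median; the margin is on the shift between the two levels alone, not on how accurate either level is. This step by the rule: 2.3 kcal/mol less 14.5 kcal/mol comes to -12.2 kcal/mol, against -11.9 kcal/mol at B3LYP-D3(BJ)/def2-TZVP, a gap of 0.3 kcal/mol, inside the margin.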